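`[H]/[N:2]=[C:4](/C)[C@H:9](N)[O:1]O`

Two bonds have to be made, C9-N2 and C4-O1, and one has to be broken, C9-O1. The starting molecule `[H]/[N:2]=[C:4](/C)[C@H:9](N)[O:1]O` carries the hydroperoxy group on C9, next to the imine carbon C4. The result is `C[C@@:4]1([O:1]O)[NH:2][C@@H:9]1N`, where the hydroperoxy group stands on C4.

What happens to the skeleton? N2 is already joined to C4, and C4 to C9, so the new bond C9-N2 closes a ring of three atoms in the drawn product. C4-N2 drops to a single bond. O1 leaves C9 and ends on the neighbouring carbon.

Which atoms take part at the saddle point? They are O1, C9, N2 and C4, and there the reacting atoms form a ring of four.

Where do the structures come from? The saddle point and the minima on both sides of it were optimised at B3LYP-D3(BJ)/def2-SVP, and every other level is a single point on those structures. One convention has to be fixed ahead of any energy: barriers are counted from the minimum at the reactant end of the path; unless something else is named they are given in electronic energy, in the gas phase, at B3LYP-D3(BJ)/def2-SVP.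

How high is the climb at the level of the geometries? The calculation finds a barrier of 49.6 kcal/mol in electronic energy above the minimum at the reactant end of the path at B3LYP-D3(BJ)/def2-SVP in the gas phase. Where does the product lie against the reactant? The same calculation has a 21.4 kcal/mol reaction energy in electronic energy between the minima at the two ends of the path at B3LYP-D3(BJ)/def2-SVP in the gas phase.

What does the step cost once the dispersion term is taken out of the level's name? Computed this way, it shows a barrier of 50.1 kcal/mol in electronic energy above the minimum at the reactant end of the path at B3LYP/def2-SVP//B3LYP-D3(BJ)/def2-SVP in the gas phase. As for the shift, set against B3LYP-D3(BJ)/def2-SVP, B3LYP/def2-SVP//B3LYP-D3(BJ)/def2-SVP moves the barrier, counted from the minimum at the reactant end of the path, by 0.5 kcal/mol, which counts as about the same, both in electronic energy in the gas phase. Between the two ends there is a 20.8 kcal/mol reaction energy in electronic energy between the minima at the two ends of the path at B3LYP/def2-SVP//B3LYP-D3(BJ)/def2-SVP in the gas phase.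

What does the third level make of the same structures? It returns a barrier of 55.0 kcal/mol in electronic energy above the minimum at the reactant end of the path at M06-2X/def2-TZVP//B3LYP-D3(BJ)/def2-SVP in the gas phase, and for the two ends an 18.6 kcal/mol reaction energy in electronic energy between the minima at the two ends of the path at M06-2X/def2-TZVP//B3LYP-D3(BJ)/def2-SVP in the gas phase. How does this barrier stand beside the one at the level of the geometries? Set against B3LYP-D3(BJ)/def2-SVP, M06-2X/def2-TZVP//B3LYP-D3(BJ)/def2-SVP raises the barrier, counted from the minimum at the reactant end of the path, by 5.4 kcal/mol, both in electronic energy in the gas phase.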